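In the ring of `C[C:4]1=[C:2](c2ccc(C#N)cc2)[CH2:10][CH:5]=[CH:9][CH2:11]1`, a methyl group stands on C4 and a para-cyanophenyl group on C2; the carbons that lose hydrogen are their neighbours, C11 next to C4 and C10 next to C2. The full step is `C[C:4]1=[C:2](c2ccc(C#N)cc2)[CH2:10][CH:5]=[CH:9][CH2:11]1>>C[c:4]1[c:2](-c2ccc(C#N)cc2)[cH:10][cH:5][cH:9][cH:11]1.[H][H]`. The step drawn here, read from left to right, is a loss of dihydrogen from a cyclohexa-1,4-diene to an arene.

The reactant is a six-membered carbocycle with two ring double bonds, C2-C4 and C5-C9. These are separated on one side by C10 and on the other by C11, which stand para to each other in the ring. Each of these two carbons is a ring methylene carbon with two hydrogens; the ones that leave are H10 on C10 and H11 on C11. C5 and C9 each carry one hydrogen, C2 and C4 none. The remaining ring bonds, C10-C2, C10-C5, C4-C11 and C11-C9, are drawn single.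

On the product side stand two separate molecules. One is `C[c:4]1[c:2](-c2ccc(C#N)cc2)[cH:10][cH:5][cH:9][cH:11]1`, in which C2, C4, C5, C9, C10 and C11 make up a benzene ring, joined through C2 to the second benzene ring, the one that bears the cyano group. The methyl group on C4 is ortho to that link. The other molecule is dihydrogen, `[H][H]`. The new bond is H10-H11. Two bonds are gone: H10-C10 and C11-H11. C10 and C11 each end with one hydrogen.

The comparison is of electronic energies in the gas phase; the two levels differ in how the energy is computed, not in the structures: the geometries are those of B3LYP-D3(BJ)/def2-SVP; a reaction energy is the difference between the separate, relaxed molecules of the two sides. This step's reaction energy is -1.0 kcal/mol at B3LYP-D3(BJ)/def2-SVP and 1.8 kcal/mol at ωB97M-V/def2-TZVP, a shift of +2.8 kcal/mol; the two levels give the reaction energy opposite signs. Over 117 counted steps of this class, the shift has its median at +2.7 kcal/mol; +2.3 kcal/mol to +3.5 kcal/mol holds eight of ten; this step is among those counted and lies inside that span. With a further step of this class in hand, its reaction energy at B3LYP-D3(BJ)/def2-SVP plus 2.7 kcal/mol stands for the one at ωB97M-V/def2-TZVP, with a margin of 0.8 kcal/mol, that span's farthest reach from its median; what the margin covers is the shift's spread among the counted steps, not the error of either level. Applied to this step, the rule turns -1.0 kcal/mol into 1.7 kcal/mol (plus 2.7 kcal/mol), where ωB97M-V/def2-TZVP gives 1.8 kcal/mol; the difference, 0.1 kcal/mol, is inside the margin.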